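`C[NH:5][CH2:4]/[N:9]=[C:7](/N)O`

Let us start with the bonds. N5-C7 forms and C4-N5 breaks, and that is the whole of what the methylamino group does: it leaves the methylene carbon C4 and arrives on C7. In the reactant `C[NH:5][CH2:4]/[N:9]=[C:7](/N)O` N5 is attached to C4, C4 to N9, and N9 is doubly bonded to C7, which also carries an amino group and a hydroxyl group. In the product `C[NH:5][C@@:7](N)(O)[N:9]=[CH2:4]` C7 has four single bonds, to N5, to N9, to the amino nitrogen and to the oxygen. As drawn, C7-N9 drops to a single bond, and C4-N9 rises to a double bond, leaving C4 as a terminal methylene end.

We trace the reacting atoms round the board: N5, C4, N9, C7, and back to N5. At the saddle point these atoms form a ring of four.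

Now the questions. How high is the barrier for such a shift? What does the product cost against the reactant? And how far does each number depend on the level at which we evaluate it? The saddle point and the minima on both sides were optimised at B3LYP-D3(BJ)/def2-SVP; every other level is a single point on those structures.

We fix our convention: barriers are counted from the minimum at the reactant end of the path; unless something else is named they are given in electronic energy, in the gas phase, at B3LYP-D3(BJ)/def2-SVP. For the climb, the geometry's own level yields a 68.6 kcal/mol barrier in electronic energy above the minimum at the reactant end of the path at B3LYP-D3(BJ)/def2-SVP in the gas phase. For the product we write down a reaction energy of 21.5 kcal/mol in electronic energy between the minima at the two ends of the path at B3LYP-D3(BJ)/def2-SVP in the gas phase.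

We begin the other levels with the closest in name. There we find a 69.4 kcal/mol barrier in electronic energy above the minimum at the reactant end of the path at B3LYP/def2-SVP//B3LYP-D3(BJ)/def2-SVP in the gas phase. As for the shift, set against B3LYP-D3(BJ)/def2-SVP, B3LYP/def2-SVP//B3LYP-D3(BJ)/def2-SVP moves the barrier, counted from the minimum at the reactant end of the path, by 0.8 kcal/mol, which counts as about the same, both in electronic energy in the gas phase. The product end comes with a reaction energy of 21.9 kcal/mol in electronic energy between the minima at the two ends of the path at B3LYP/def2-SVP//B3LYP-D3(BJ)/def2-SVP in the gas phase.

Next on the board is a level with another name and another basis set. The single points give a 66.1 kcal/mol barrier in electronic energy above the minimum at the reactant end of the path at M06-2X/def2-TZVP//B3LYP-D3(BJ)/def2-SVP in the gas phase. Set against B3LYP-D3(BJ)/def2-SVP, M06-2X/def2-TZVP//B3LYP-D3(BJ)/def2-SVP lowers the barrier, counted from the minimum at the reactant end of the path, by 2.5 kcal/mol, both in electronic energy in the gas phase. Beside it stands a reaction energy of 19.3 kcal/mol in electronic energy between the minima at the two ends of the path at M06-2X/def2-TZVP//B3LYP-D3(BJ)/def2-SVP in the gas phase.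

One level remains. For the product end it has a reaction energy of 18.2 kcal/mol in electronic energy between the minima at the two ends of the path at ωB97M-V/def2-TZVP//B3LYP-D3(BJ)/def2-SVP in the gas phase. For the barrier we note a 64.3 kcal/mol barrier in electronic energy above the minimum at the reactant end of the path at ωB97M-V/def2-TZVP//B3LYP-D3(BJ)/def2-SVP in the gas phase. Set against B3LYP-D3(BJ)/def2-SVP, ωB97M-V/def2-TZVP//B3LYP-D3(BJ)/def2-SVP lowers the barrier, counted from the minimum at the reactant end of the path, by 4.2 kcal/mol, both in electronic energy in the gas phase.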